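`O=[C:1]1[CH:5]=[C:7](C(F)(F)F)[C@H:9]1Br`

Let us start with what is on the board. C1 carries the carbonyl oxygen and is joined to C5 and C9. C5 carries one hydrogen and a double bond to C7, and C7 bears the trifluoromethyl group. C9 bears the bromine and a hydrogen, and its bond back to C1 closes a four-membered ring. We write the step as `O=[C:1]1[CH:5]=[C:7](C(F)(F)F)[C@H:9]1Br>>O=[C:1]=[CH:5]/[C:7](C(F)(F)F)=[CH:9]\Br`.

As drawn, from left to right, this step is an electrocyclic ring opening of a cyclobutenone to a vinylketene.

As drawn, C1-C9 breaks. C1-C5 rises to a double bond and C7-C9 rises to a double bond, while C5-C7 drops to a single bond.

What should such a step cost? The forecaster reasoned that the bromine on C9 would rotate inward on this path. It expected this path to be the less favourable one, with a barrier above that of a plain cyclobutenone opening. For the energy of the whole step, the forecaster reasoned that the four-membered ring and the cumulated ketene would nearly cancel. It expected the inward bromine to add some repulsion with the ketene hydrogen. The forecaster expected the product to lie only slightly below the reactant.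

Now we fix our ground. For all that comes, the level is ωB97M-V/def2-TZVP//B3LYP-D3(BJ)/def2-SVP in the gas phase and the energies are given in electronic energy, unless something else is named; a barrier is counted from the reactant at its lowest located minimum.

The saddle point of this opening stands at a 33.8 kcal/mol barrier in electronic energy above the reactant at its lowest located minimum at ωB97M-V/def2-TZVP//B3LYP-D3(BJ)/def2-SVP in the gas phase.

The blind forecast of 33.0 kcal/mol for the barrier in electronic energy above the reactant at its lowest located minimum at ωB97M-V/def2-TZVP//B3LYP-D3(BJ)/def2-SVP in the gas phase lies 0.8 kcal/mol under the calculated value and counts as a hit.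

Let us walk through the kinds of energy, one term at a time. With the zero-point term we have a 32.1 kcal/mol barrier in electronic energy with zero-point energy above the reactant at its lowest located minimum at ωB97M-V/def2-TZVP//B3LYP-D3(BJ)/def2-SVP in the gas phase. Next comes a 32.1 kcal/mol barrier in enthalpy above the reactant at its lowest located minimum at ωB97M-V/def2-TZVP//B3LYP-D3(BJ)/def2-SVP in the gas phase. The free energy gives a 31.8 kcal/mol barrier in free energy (harmonic, 1 atm) above the reactant at its lowest located minimum at ωB97M-V/def2-TZVP//B3LYP-D3(BJ)/def2-SVP in the gas phase. Treating the low modes after Grimme, we arrive at a 31.9 kcal/mol barrier in free energy (low modes after Grimme, 1 atm) above the reactant at its lowest located minimum at ωB97M-V/def2-TZVP//B3LYP-D3(BJ)/def2-SVP in the gas phase.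

The standard state of a free energy for a dissolved species is the fixed reference concentration at which that free energy is quoted. Changing it in the harmonic treatment, we write a 31.8 kcal/mol barrier in free energy (harmonic, 1 M) above the reactant at its lowest located minimum at ωB97M-V/def2-TZVP//B3LYP-D3(BJ)/def2-SVP in the gas phase. With the low modes after Grimme, we write a 31.9 kcal/mol barrier in free energy (low modes after Grimme, 1 M) above the reactant at its lowest located minimum at ωB97M-V/def2-TZVP//B3LYP-D3(BJ)/def2-SVP in the gas phase.

Now we keep the geometries and change the method. On the geometries optimised at B3LYP-D3(BJ)/def2-SVP, the saddle point's and those of the minima on both sides, the barrier in electronic energy above the reactant at its lowest located minimum in the gas phase comes to 30.9 kcal/mol at B3LYP-D3(BJ)/def2-SVP, 36.0 kcal/mol at ωB97X-D/def2-SVP, 34.6 kcal/mol at ωB97X-D/def2-TZVP and 33.8 kcal/mol at ωB97M-V/def2-TZVP. Along that row, going from B3LYP-D3(BJ)/def2-SVP to ωB97X-D/def2-SVP//B3LYP-D3(BJ)/def2-SVP, in electronic energy in the gas phase, raises the barrier, counted from the reactant at its lowest located minimum, by 5.0 kcal/mol. Next along the row, going from B3LYP-D3(BJ)/def2-SVP to ωB97X-D/def2-TZVP//B3LYP-D3(BJ)/def2-SVP, in electronic energy in the gas phase, raises the barrier, counted from the reactant at its lowest located minimum, by 3.6 kcal/mol.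

Last come the continuum media. Going from the gas phase to a conductor-like polarizable continuum model of acetonitrile at B3LYP-D3(BJ)/def2-SVP, in electronic energy, raises the barrier, counted from the reactant at its lowest located minimum, by 1.7 kcal/mol, and going from the gas phase to the SMD (solvation model based on density) continuum model of acetonitrile at B3LYP-D3(BJ)/def2-SVP, in electronic energy, raises the barrier, counted from the reactant at its lowest located minimum, by 2.3 kcal/mol. Going from the gas phase to a conductor-like polarizable continuum model of toluene at B3LYP-D3(BJ)/def2-SVP, in electronic energy, moves the barrier, counted from the reactant at its lowest located minimum, by 1.0 kcal/mol, which counts as about the same, while going from the gas phase to the SMD (solvation model based on density) continuum model of toluene at B3LYP-D3(BJ)/def2-SVP, in electronic energy, raises the barrier, counted from the reactant at its lowest located minimum, by 1.5 kcal/mol.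

Where does the step lead? The path ends with a reaction energy in electronic energy between the minima at the two ends of the path at ωB97M-V/def2-TZVP//B3LYP-D3(BJ)/def2-SVP in the gas phase that comes to -5.6 kcal/mol. The geometry's own level has a reaction energy in electronic energy between the minima at the two ends of the path at B3LYP-D3(BJ)/def2-SVP in the gas phase that comes to -8.4 kcal/mol. The calculation also has a reaction energy in electronic energy between the separate, relaxed molecules of the two sides at ωB97M-V/def2-TZVP//B3LYP-D3(BJ)/def2-SVP in the gas phase that comes to -6.0 kcal/mol.

The blind forecast of -2.0 kcal/mol for the reaction energy in electronic energy between the separate, relaxed molecules of the two sides at ωB97M-V/def2-TZVP//B3LYP-D3(BJ)/def2-SVP in the gas phase lies 4.0 kcal/mol over the calculated value.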